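How high is the barrier for this step, and how long are the two changing bonds at its transition state: `Fc1c2[n:8]cc(C(=O)NCCCCCCCC)c(O)c2ccc1.[CH3:4][Br:7]>>Oc1c(C(=O)NCCCCCCCC)c[n+:8]([CH3:4])c2c(F)cccc12.[Br-:7]`?

Let us begin with what the forecaster could see, and what not: it had the structures, the bonds that change, the level and the medium, and it had no number of the calculation. So read the drawing first. The substrate has two fused six-membered rings. N8 is the ring nitrogen, and it carries no methyl group. The ring around N8 bears a hydroxyl group and an amide with an octyl chain, and the neighbouring ring bears a fluorine. In bromomethane, C4 is bonded to Br7. In the product, N8 carries C4 and the ring is a cation, while Br7 stands alone as bromide. So N8-C4 forms and C4-Br7 breaks.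

The drawing shows a substitution of halide by the ring nitrogen of a pyridine-type ring.

The forecaster reasoned that two neutral molecules become a cation and an anion here. It expected a late transition state with a strongly stretched carbon-bromine bond. It also expected the forming nitrogen-carbon bond to show the same late character. The forecaster argued that the fluorine and the amide group should weaken N8 as a nucleophile. The forecaster thought that the hydroxyl group and the large ring system should help stabilise the cation. It expected the balance to put the barrier slightly above that of an unsubstituted pyridine-type nitrogen.

Now let us turn to the numbers. Behind the structures and energies stands OrbMol v2, a neural network potential. Counting starts at the isolated molecules, with gas-phase electronic energy, except where stated.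

Take the height first. This step comes out with a barrier of 29.4 kcal/mol. The blind forecast of 23.0 kcal/mol for the barrier proved 6.4 kcal/mol too low. The barrier is that of one starting conformer.

Now look at the bonds themselves. GFN2-xTB yielded both the charges and the Wiberg bond orders. Two values describe the bonding there: an N8-C4 bond order of 0.44 at the saddle point and a C4-Br7 bond order of 0.48. Next, consider the two molecules as partners. The substrate has given up charge at the saddle point, and the bromomethane has taken up charge at the saddle point. Around the methyl carbon, the computed structure shows an angle N8-C4-Br7 of 175° at the transition state.

That leaves the lengths, which you asked about. For the breaking bond the calculation returns a C4-Br7 distance of 1.94 Å in the path's first minimum and C4-Br7 measuring 2.54 Å at the saddle point. The forecast of 2.48 Å for C4-Br7 came out 0.06 Å too short. The forming bond, in turn, shows N8-C4 measuring 1.48 Å at the product end of the path and N8-C4 measuring 1.89 Å at the saddle point. The guess of 2.03 Å for N8-C4 was 0.14 Å too long. The potential aims to copy ωB97M-V with def2-TZVPD.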